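`C[C:9](C)=[N+:8](c1cccc(F)c1)[BH3-:7]`

Two bonds to keep track of: H7-C9 has to form and B7-H7 has to break, in `C[C:9](C)=[N+:8](c1cccc(F)c1)[BH3-:7]>>C[CH:9](C)[N:8](c1cccc(F)c1)[BH2:7]`. The step drawn here, read from left to right, is a hydride shift from boron to carbon in the Lewis adduct of a borane and an imine. The step starts from the Lewis adduct of the borane and the imine, and the B-N bond stays; this calculation treats that adduct alone, in the gas phase.

On the left, B7 carries three hydrogens, H7 among them, and the formal negative charge, while N8 carries the formal positive charge and a fluorinated phenyl ring. C9 holds two methyl groups and is double-bonded to N8. B7 and C9 are both bonded to N8, so H7 moves between two atoms that share a neighbour. On the right, C9 holds the former H7, C9-N8 drops to a single bond, and the formal charges are gone.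

The saddle point and the minima on both sides were optimised at B3LYP-D3(BJ)/def2-SVP in the gas phase; every other level here is a single point on those geometries. How high is the saddle point above the adduct, what is the reaction energy, and how far do those numbers differ from level to level?

Convention for these notes: what follows is electronic energy at B3LYP-D3(BJ)/def2-SVP in the gas phase wherever nothing else is named, with each barrier counted from the reactant at its lowest located minimum. For H7 passing from B7 to C9, the calculation finds a barrier in electronic energy above the reactant at its lowest located minimum at B3LYP-D3(BJ)/def2-SVP in the gas phase that comes to 25.3 kcal/mol. Across the whole step there is a reaction energy of -24.2 kcal/mol in electronic energy between the separate, relaxed molecules of the two sides at B3LYP-D3(BJ)/def2-SVP in the gas phase.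

Now the single points, one name after another. First comes a barrier in electronic energy above the reactant at its lowest located minimum at B3LYP/def2-SVP//B3LYP-D3(BJ)/def2-SVP in the gas phase that comes to 25.5 kcal/mol. Beside it stands a reaction energy of -23.9 kcal/mol in electronic energy between the separate, relaxed molecules of the two sides at B3LYP/def2-SVP//B3LYP-D3(BJ)/def2-SVP in the gas phase. As for the shift, set against B3LYP-D3(BJ)/def2-SVP, B3LYP/def2-SVP//B3LYP-D3(BJ)/def2-SVP moves the barrier, counted from the reactant at its lowest located minimum, by 0.2 kcal/mol, which counts as about the same, both in electronic energy in the gas phase.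

Another basis set brings a barrier in electronic energy above the reactant at its lowest located minimum at B3LYP-D3(BJ)/6-31G(d)//B3LYP-D3(BJ)/def2-SVP in the gas phase that comes to 25.4 kcal/mol. With it goes a reaction energy of -23.8 kcal/mol in electronic energy between the separate, relaxed molecules of the two sides at B3LYP-D3(BJ)/6-31G(d)//B3LYP-D3(BJ)/def2-SVP in the gas phase. Here the shift is plain too: set against B3LYP-D3(BJ)/def2-SVP, B3LYP-D3(BJ)/6-31G(d)//B3LYP-D3(BJ)/def2-SVP moves the barrier, counted from the reactant at its lowest located minimum, by 0.1 kcal/mol, which counts as about the same, both in electronic energy in the gas phase.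

A new functional enters with a barrier in electronic energy above the reactant at its lowest located minimum at M06-2X/6-311+G(d,p)//B3LYP-D3(BJ)/def2-SVP in the gas phase that comes to 24.7 kcal/mol. With it goes a reaction energy of -26.8 kcal/mol in electronic energy between the separate, relaxed molecules of the two sides at M06-2X/6-311+G(d,p)//B3LYP-D3(BJ)/def2-SVP in the gas phase. On the barrier, set against B3LYP-D3(BJ)/def2-SVP, M06-2X/6-311+G(d,p)//B3LYP-D3(BJ)/def2-SVP moves the barrier, counted from the reactant at its lowest located minimum, by 0.6 kcal/mol, which counts as about the same, both in electronic energy in the gas phase.

Keeping that functional and changing the basis set, the calculation has a barrier in electronic energy above the reactant at its lowest located minimum at M06-2X/def2-TZVP//B3LYP-D3(BJ)/def2-SVP in the gas phase that comes to 24.8 kcal/mol. Next to it stands a reaction energy of -25.7 kcal/mol in electronic energy between the separate, relaxed molecules of the two sides at M06-2X/def2-TZVP//B3LYP-D3(BJ)/def2-SVP in the gas phase. Again for the barrier, set against B3LYP-D3(BJ)/def2-SVP, M06-2X/def2-TZVP//B3LYP-D3(BJ)/def2-SVP moves the barrier, counted from the reactant at its lowest located minimum, by 0.5 kcal/mol, which counts as about the same, both in electronic energy in the gas phase.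

The remaining level brings a barrier in electronic energy above the reactant at its lowest located minimum at PBE0-D3(BJ)/def2-SVP//B3LYP-D3(BJ)/def2-SVP in the gas phase that comes to 23.8 kcal/mol. Alongside comes a reaction energy of -24.1 kcal/mol in electronic energy between the separate, relaxed molecules of the two sides at PBE0-D3(BJ)/def2-SVP//B3LYP-D3(BJ)/def2-SVP in the gas phase. Its shift closes the round: set against B3LYP-D3(BJ)/def2-SVP, PBE0-D3(BJ)/def2-SVP//B3LYP-D3(BJ)/def2-SVP lowers the barrier, counted from the reactant at its lowest located minimum, by 1.5 kcal/mol, both in electronic energy in the gas phase.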